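`[Pd+:4]<-1<-2([c:5]3ccccc3-c3ccc(/C=C4\C(=O)NC(N4)=S)o3)(<-[P:1](C)(C)CCC[P:6]1(C)C)<-[CH2:3]=[CH:2]2C(=O)OC`

On both sides of the step, the propane-bridged diphosphine stays on Pd4 through P1 and P6, the methyl ester stays on C2, and the furan stays on the benzene ring, at the carbon next to C5. The far end of the furan carries, through a carbon-carbon double bond, a ring with a thiocarbonyl and a carbonyl group. The step reads `[Pd+:4]<-1<-2([c:5]3ccccc3-c3ccc(/C=C4\C(=O)NC(N4)=S)o3)(<-[P:1](C)(C)CCC[P:6]1(C)C)<-[CH2:3]=[CH:2]2C(=O)OC>>[Pd+:4]<-1<-2(<-[P:6](CCC[P:1]1(C)C)(C)C)[C@H:2]([CH2:3][c:5]21c(-c2ccc(o2)/C=C2\C(=O)NC(N2)=S)cccc1)C(OC)=O`. What happens here is the shift of an aryl carbon from cationic palladium to a bound alkene. At the start Pd4 bears bis(dimethylphosphino)propane; the remaining places hold the aryl carbon C5 and the alkene C2-C3, whose C3 is the terminal methylene. OrbMol v2 (a neural network potential) provided both geometries and energies. In the drawing C5-C3 forms while Pd4-C3 breaks and Pd4-C5 loosens; C2-C3 drops from a double to a single bond, and Pd4-C2 turns from a dative into an ordinary single bond. The new chain runs from Pd4 through C2 and C3 to the benzene ring, and C2 becomes a stereocentre. This is a single step of the cycle, from a complex treated as formed.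

Which groups stand opposite one another on Pd4? At the start C5 stands across Pd4 from P1, at the end C2 from P6, and no rearranged form was computed. In what pose does the alkene enter the step? At the start the alkene already lies in the plane of the other ligands, and the cost of turning it from an upright form is not counted. What becomes of the link between the aryl carbon and the metal? C5 stays on Pd4 at the end in a looser hold, drawn as an arrow.

The distances can now be followed atom by atom. C5-C3 runs from 2.57 Å before the step to 2.06 Å at the transition state and to 1.53 Å after the step. Pd4-C5 moves from 2.08 Å before the step to 2.15 Å in the transition state, and Pd4-C3 comes to 2.35 Å at the saddle point, against 2.36 Å before the step and 2.68 Å after the step. The alkene carbons carry part of the motion. C2-C3 moves from 1.36 Å through 1.42 Å in the transition state to 1.53 Å. Pd4-C2 goes from 2.16 Å at the saddle to 2.09 Å after the step. The angle C5-Pd4-C2 is 104° before the step and 91° in the transition structure. The phosphorus atoms take part as well. Pd4-P1 goes from 2.37 Å through 2.30 Å in the transition state to 2.25 Å; before the step Pd4-P6 is 2.29 Å, at the transition state 2.31 Å, after the step 2.36 Å.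

OrbMol v2 imitates ωB97M-V/def2-TZVPD, and a small network taught at this level on similar steps corrected the electronic energies. What charge does the whole complex bear, and what stands beside it? The system carries a single positive charge overall, with no counterion. Barriers are counted from the first minimum, as gas-phase electronic energy. The path from the first minimum crosses a saddle point 3.7 kcal/mol above the start. A single starting conformer underlies the barrier. The second minimum sits 19.2 kcal/mol below the first.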